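`O=[C:2]1[CH:7]=[C:6](C(F)(F)F)[C@H:4]1c1ccco1`

C2-C4 breaks, C2-C7 rises to a double bond, C6-C4 rises to a double bond, and C7-C6 drops to a single bond. That is the whole list for this step: one bond breaks, no new pair of atoms gets joined, and the other three entries are changes of order. Full reaction, for reference: `O=[C:2]1[CH:7]=[C:6](C(F)(F)F)[C@H:4]1c1ccco1>>O=[C:2]=[CH:7]/[C:6](C(F)(F)F)=[CH:4]\c1ccco1`.

Reactant first: `O=C1C=C(C(F)(F)F)[C@H]1c1ccco1`. It is a ketone in a four-membered ring, all four ring atoms carbon, with one double bond in the ring. Labelled, it reads `O=[C:2]1[CH:7]=[C:6](C(F)(F)F)[C@H:4]1c1ccco1`. Walking round the ring: C2 is the carbonyl carbon, and its neighbour C7 carries one hydrogen. C6 is the next ring atom and carries the trifluoromethyl group. C4 is the saturated ring carbon, bonded to C6 and C2, and it carries one hydrogen and the furyl group. It is also the stereocentre of the drawn reactant. Note to self on the furyl group: it is a furan ring, five ring atoms with one oxygen, attached through the carbon next to that oxygen.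

Product: `O=C=C/C(=C\c1ccco1)C(F)(F)F`, labelled `O=[C:2]=[CH:7]/[C:6](C(F)(F)F)=[CH:4]\c1ccco1`. It is an open-chain ketene, and the four-membered ring is gone. The chain runs from the oxygen through C2 and C7 to C6, then on to C4. The oxygen stays on C2, which is now the central carbon of the ketene unit. C7 keeps its hydrogen. The trifluoromethyl group stays on C6, now the branching point of the chain. The furyl group stays on C4, which keeps its hydrogen and is an alkene carbon at the end of the chain, so the stereocentre is gone. The furan ring itself is drawn the same on both sides.

As drawn, this reaction is an electrocyclic ring opening of a cyclobutenone to a vinylketene; a card of that class is counted over 59 such reactions that we have computed ourselves, each with a path that joins its two ends; all of them have an aryl or hetaryl group as their varied group. At ωB97M-V/def2-TZVP//B3LYP-D3(BJ)/def2-SVP in the gas phase, all energies are electronic; a barrier counts from the minimum at the reactant end of the path. Eight of ten barriers of the card lie between 24.1 kcal/mol and 37.2 kcal/mol; the median is 29.2 kcal/mol. How far such an estimate carries, the members show: left out in turn and given the median of the others, they are missed by 4.5 kcal/mol on the mean; for 20% of them the estimate lies within two kcal/mol. The card's estimate for this reaction, made without it, comes to 29.2 kcal/mol. Its calculated barrier is 28.8 kcal/mol. That lies inside the span of the card's middle eight tenths. At 0.4 kcal/mol too high, the estimate's miss is smaller than the card's mean error of 4.5 kcal/mol. At the saddle point, C2-C4 measures 2.11 Å to 2.17 Å in eight of ten of the card's reactions, 2.13 Å by the card's estimate and 2.14 Å in the calculation. By how far its bonds have changed, this is a central transition state.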